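`CCC[C:8]1([C:3](=O)[N:2]=[N+:6]=[N-:1])CCC1>>CCC[C:8]1([N:2]=[C:3]=O)CCC1.[N:6]#[N:1]`

`O=[C:3]([N:2]=[N+:6]=[N-:1])[C:8]1(C2OCCO2)CCC1>>[N:1]#[N:6].O=[C:3]=[N:2][C:8]1(C2OCCO2)CCC1`

One class holds both reactions shown: taken from left to right as drawn, either one is a Curtius rearrangement.

A single group separates the two structures: the propyl member has a propyl chain on C8, and the 1,3-dioxolan-2-yl member has a 1,3-dioxolan-2-yl group there, a five-membered ring with two oxygen atoms, attached through the carbon that lies between them. On the left-hand side of each reaction stands one molecule, an acyl azide: C8, a carbon of a cyclobutane ring, is bonded to the carbonyl carbon C3, and C3 carries the azide chain N2, N6, N1. On the right-hand side stand two molecules, an isocyanate and dinitrogen. In both members the right-hand side has one new bond, C8-N2. Two bonds are gone, C8-C3 and N2-N6. C3-N2, drawn single on the left-hand side, rises to a double bond, and N6-N1, drawn double, is a triple bond on the right-hand side, where N6 and N1 make up the dinitrogen molecule. The changed group is bonded directly to C8 on both sides, and C8 is an atom whose bonds change; none of the group's own bonds changes.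

Right-hand side less left-hand side, taken between the separate, relaxed molecules of the two sides: that is either member's reaction energy; which member has the lower, that is the more negative, reaction energy is said only for differences above 1.0 kcal/mol; structures are not part of the comparison: reactants and products are the gas-phase ones in both media; the reaction energies compared are electronic ones, from the single level B3LYP-D3(BJ)/def2-SVP.

The propyl member's reaction energy in the gas phase amounts to -45.4 kcal/mol, the 1,3-dioxolan-2-yl member's to -48.7 kcal/mol: the 1,3-dioxolan-2-yl member is lower in reaction energy by 3.3 kcal/mol.

In a conductor-like polarizable continuum model of acetonitrile the reaction energy of the propyl member is -45.0 kcal/mol and that of the 1,3-dioxolan-2-yl member -47.3 kcal/mol; the 1,3-dioxolan-2-yl member's reaction energy is the lower of the two, by 2.3 kcal/mol.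

Subtracting the propyl member's reaction energy from the 1,3-dioxolan-2-yl member's gives the energy of a formal exchange: the 1,3-dioxolan-2-yl member's reaction forwards, the propyl member's backwards.

The step from the gas phase to the conductor-like model of acetonitrile changes the reaction energy of the propyl member by +0.4 kcal/mol and that of the 1,3-dioxolan-2-yl member by +1.4 kcal/mol; the difference was -3.3 kcal/mol and becomes -2.3 kcal/mol: a change of 1.0 kcal/mol.

The count for this class covers 297 pairs built from 203 reactions: a pair's difference changes by a median of 0.4 kcal/mol, against 0.6 kcal/mol for a reaction energy alone, both as sizes; in eight pairs out of ten the change is 0.9 kcal/mol or less; for the 148 pairs that can be ranked in the gas phase, the ranking in the conductor-like model of acetonitrile is the same in 124, reversed in none and too close to call in 24; this pair is part of that count.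

On a further pair from this class, take the difference in the conductor-like model of acetonitrile to be its value in the gas phase: within 0.9 kcal/mol of that value eight times out of ten; the lower member stays the lower in 124 of 148 pairs that can be ranked; for a single reaction energy the median shift is 0.6 kcal/mol, above the difference's 0.4 kcal/mol yet under two times that; whether the continuum model is right in itself, these counts do not say.

This pair's own difference changes by 1.0 kcal/mol between the two settings, outside the rule's 0.9 kcal/mol; the ranking is the same both times: the 1,3-dioxolan-2-yl member lies lower in the gas phase and in the conductor-like model of acetonitrile.

How often such an estimate holds was counted on some computed cases of the class; for further cases it may hold less often.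

On the same geometries the more reliable ωB97M-V/def2-TZVP gives gas-phase reaction energies of -54.6 kcal/mol for the propyl member and -58.1 kcal/mol for the 1,3-dioxolan-2-yl member.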